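How do I read this step from its drawing, atom by atom?

Start with the groups on the reacting atoms, which you can read off the reaction: `C[Si](C)(C)[O:1][C:3][CH3:6]>>C[Si](C)(C)[O:1][CH:3]=[CH2:6]`. The step drawn here, read from left to right, is a 1,2-shift of hydrogen in a singlet carbene. The molecule on the left is a carbene, and its carbene carbon C3 has two neighbours: O1, which carries a trimethylsilyl group, and C6, the carbon of a methyl group. C3 bears no hydrogen, while C6 bears three, H6 among them. The molecule on the right is a silyl enol ether: C3 now bears the former H6 and O1, and C6 is a methylene end with two hydrogens. Between the two sides, H6 passes from C6 to C3. H6-C3 is the new bond, and H6-C6 is lost. C6-C3 rises to a double bond.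

A reaction energy is the difference between the reactant and the product, each at its lowest located minimum; the energies are electronic, in the gas phase; the geometries come from B3LYP-D3(BJ)/def2-SVP and stay the same at both levels. This step's reaction energy is -51.6 kcal/mol at B3LYP-D3(BJ)/def2-SVP and -49.1 kcal/mol at ωB97M-V/def2-TZVP: the reaction energy shifts by +2.5 kcal/mol. Among the 117 steps counted for this class, the median shift is +3.7 kcal/mol, with eight of ten between +2.6 kcal/mol and +5.4 kcal/mol; among those counted, this step lies under that span. With a further step of this class in hand, the estimate of the reaction energy at ωB97M-V/def2-TZVP is the value at B3LYP-D3(BJ)/def2-SVP plus 3.7 kcal/mol, usually to within 1.7 kcal/mol (how far the span above reaches from its median); that margin is on the change of level alone. This step by the rule: -51.6 kcal/mol plus 3.7 kcal/mol comes to -47.9 kcal/mol; the calculation at ωB97M-V/def2-TZVP has -49.1 kcal/mol, 1.2 kcal/mol away, inside the margin; a step beyond the span's end nearer the median can still lie inside the margin, which is the span's longer side.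

How often such an estimate holds was counted on some computed cases of the class; for further cases it may hold less often.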